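`C/[N:8]=[C:9](\C)[O:4][C:3](=O)c1ccc([N+](=O)[O-])cc1`

As drawn, N8 carries a methyl group and a double bond to C9, and C9 carries a second methyl group and O4, so the labelled atoms form a chain from N8 through C9 and O4 to C3: `C/[N:8]=[C:9](\C)[O:4][C:3](=O)c1ccc([N+](=O)[O-])cc1>>C[N:8]([C:9](C)=[O:4])[C:3](=O)c1ccc([N+](=O)[O-])cc1`. The step drawn here, read from left to right, is a Mumm rearrangement. The reactant is an open-chain molecule with no net charge; the formal charges within its nitro group cancel. O4 links two carbons, with single bonds to C9 on one side and to C3 on the other. C3 is a carbonyl carbon: besides O4, it holds a doubly bonded oxygen and a benzene ring. That ring has a nitro group para to C3, and none of the bonds in the ring or the nitro group stands among those that change. Across the double bond, the methyl group on N8 lies on the same side as the methyl group on C9, and O4 lies on the opposite side. In the reactant, N8 has no bond to C3; the two atoms are connected only through C9 and O4. Four bonds change, all among these four labelled atoms. N8-C3 forms and O4-C3 breaks, so the aroyl group passes from oxygen to nitrogen. C9-O4 rises to a double bond, and C9-N8 drops to a single bond. The product is an open-chain imide: N8 now bears three carbons, namely its methyl group, C9 and C3, and O4 is now the carbonyl oxygen of C9. Counted from the reactant at its lowest located minimum: electronic energies, gas phase, geometries from B3LYP-D3(BJ)/def2-SVP throughout. From B3LYP-D3(BJ)/def2-SVP to B3LYP-D3(BJ)/def2-TZVP this step's barrier goes from 20.3 kcal/mol to 20.2 kcal/mol: by -0.1 kcal/mol. Over 39 steps of the class, computed alike, that change has a median of 0.0 kcal/mol; its middle eight tenths run from -0.5 kcal/mol to +0.5 kcal/mol: this step lies inside that span. Between B3LYP-D3(BJ)/def2-SVP and B3LYP-D3(BJ)/def2-TZVP the class's median move is small, 0.0 kcal/mol: on a next step of this class computed alike it is the allowance that counts: 0.5 kcal/mol around the barrier at B3LYP-D3(BJ)/def2-SVP with the median added, as in eight of ten or more of these steps. Tried on this step: 20.3 kcal/mol expected, 20.2 kcal/mol found at B3LYP-D3(BJ)/def2-TZVP: off by 0.1 kcal/mol, inside the allowance.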